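A: Start from the drawing, `C[C:4](=[CH2:8])[O:5][CH2:9]/[CH:2]=[CH:7]/c1ccccc1`. C4 carries a methyl group and a terminal methylene, C8. O5 links C4 to the methylene C9, and C9 is joined to C2. C7 bears the phenyl ring.

B: And the product?

A: `C[C:4]([CH2:8][C@@H:7](c1ccccc1)[CH:2]=[CH2:9])=[O:5]`. C8-C7 forms and O5-C9 breaks. C4-O5 rises to a double bond, as does C9-C2. C8-C4 drops to a single bond, and so does C2-C7. The reacting atoms form a ring of six at the transition state, and the arrangement studied is the boat.

B: What would one expect with no numbers at hand?

A: The forecaster reasoned that a cyclic shift of this kind should have one transition state and no intermediate. For the height, it reasoned that the boat should cost something beyond the chair. The forecaster thought the phenyl group would give up conjugation as C7 becomes tetrahedral, and it thought that cost would be only partly repaid.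

B: And the sequence of the two sigma bonds?

A: The forecaster argued that the carbon-oxygen bond should be weak and polarizable. It expected the cleavage to be helped by the growing carbonyl and by allylic and benzylic stabilisation, so the break should run ahead of the carbon-carbon closure. The forecaster judged breaking and making to be about even in extent, so the transition state should lie near the middle.

B: Then walk the path. Conventions, please.

A: For the energies, the level is B3LYP-D3(BJ)/def2-SVP in the gas phase and the energies are given in electronic energy, unless something else is named; a barrier is counted from the minimum at the reactant end of the path. As to the bonds, the bond orders are of Wiberg's kind, in the IAO basis.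

B: Take a point on the climb and look at both sigma bonds.

A: On the way up, at 23% of the stretch of the path in which the bonds change the electronic energy at B3LYP-D3(BJ)/def2-SVP in the gas phase is 24.7 kcal/mol above the minimum at the reactant end of the path, with C8-C7 at 2.60 Å (bond order 0.11), O5-C9 at 1.78 Å (0.63).

B: Where is the top?

A: In the calculation the transition state comes at 42% of the stretch of the path in which the bonds change. The climb comes out as a 28.3 kcal/mol barrier in electronic energy above the minimum at the reactant end of the path at B3LYP-D3(BJ)/def2-SVP in the gas phase. A single-point energy on the same geometry yields a 34.6 kcal/mol barrier in electronic energy above the minimum at the reactant end of the path at ωB97M-V/def2-TZVP//B3LYP-D3(BJ)/def2-SVP in the gas phase.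

B: How does that stand against the estimate?

A: The blind forecast of 33.0 kcal/mol for the barrier in electronic energy above the minimum at the reactant end of the path at B3LYP-D3(BJ)/def2-SVP in the gas phase was 4.7 kcal/mol too high.

B: Now a point beyond the top, same two bonds.

A: On the product side, at 51% of the stretch of the path in which the bonds change the electronic energy at B3LYP-D3(BJ)/def2-SVP in the gas phase is 27.3 kcal/mol above the minimum at the reactant end of the path, with C8-C7 at 2.35 Å (bond order 0.38), O5-C9 at 2.13 Å (0.24).

B: Which bond gets to its midpoint where?

A: For the break, O5-C9 reaches half of its change at 33% of the stretch of the path in which the bonds change. For the closure, C8-C7 reaches half of its change at 60% of that stretch.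

B: The sequence, then?

A: On that question, the blind forecast that O5-C9 would change before C8-C7 along the path holds: along the path C8-C7 lags behind O5-C9.

B: The position of the saddle point?

A: The forecast that the transition state would be central holds: judged by how far the bond changes have come, the transition state is central.

B: Any second stage on the descent?

A: Regarding the shape of the path, the forecast that the path would run in one stage holds: the path has a single stage.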